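`COC(=O)C[C:3]#[N+:7][S-:5].c1cc([CH:4]=[CH2:9])co1>>COC(=O)C[C:3]1=[N:7][S:5][C@H:4](c2ccoc2)[CH2:9]1`

`CCC[C:3]#[N+:7][S-:5].c1cc([CH:4]=[CH2:9])co1>>CCC[C:3]1=[N:7][S:5][C@@H:4](c2ccoc2)[CH2:9]1`

The pair shown is made of two reactions of a single class: each time, from left to right as drawn, a 1,3-dipolar cycloaddition of a nitrile sulfide to an alkene.

Same in both reactions: the alkene on the left-hand side, `c1cc([CH:4]=[CH2:9])co1`, a furan ring carrying a vinyl group, with C4 the vinyl carbon bonded to the furan and C9 the terminal methylene carbon. Same too: the reacting end of the other left-hand molecule, the chain C3, N7, S5, drawn with a triple bond C3-N7, a positive formal charge on N7 and a negative one on S5. For the (methoxycarbonyl)methyl member that molecule is `COC(=O)C[C:3]#[N+:7][S-:5]`; for the propyl member it is `CCC[C:3]#[N+:7][S-:5]`. Right-hand side, one molecule each: `COC(=O)C[C:3]1=[N:7][S:5][C@H:4](c2ccoc2)[CH2:9]1` for the (methoxycarbonyl)methyl member, `CCC[C:3]1=[N:7][S:5][C@@H:4](c2ccoc2)[CH2:9]1` for the propyl member. Each holds a five-membered ring of C3, N7, S5, C4 and C9, with the furan ring on C4. Two new bonds, present only on the right: C3-C9 and S5-C4. C3-N7 is drawn double on the right, so the triple bond is gone. C9-C4 drops to a single bond. The formal charges are gone as well. The one changed group is the substituent on C3, itself an atom whose bonds change; it stands there on both sides. In the (methoxycarbonyl)methyl member a methylene is bonded to C3, and the methyl ester group hangs on that methylene. In the propyl member C3 carries a straight three-carbon chain.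

Neither the kind of energy nor the medium changes: each number is an electronic reaction energy in the gas phase; a reaction energy is, for both members, the difference between the separate, relaxed molecules of the two sides, left-hand side subtracted from right-hand side; the four numbers rest on the structures optimised at B3LYP-D3(BJ)/def2-SVP; lower means more negative or less positive, and a lower member is named only where the two differ by more than 1.0 kcal/mol.

For the reaction energy at B3LYP-D3(BJ)/def2-SVP the calculation returns -47.1 kcal/mol for the (methoxycarbonyl)methyl member and -41.4 kcal/mol for the propyl member; the (methoxycarbonyl)methyl member's reaction energy is the lower of the two, by 5.7 kcal/mol.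

The reaction energies at B3LYP-D3(BJ)/def2-TZVP are -42.8 kcal/mol (the (methoxycarbonyl)methyl member) and -37.6 kcal/mol (the propyl member): a difference of 5.2 kcal/mol, and the (methoxycarbonyl)methyl member lies lower.

On paper, the propyl member's reaction forwards and the (methoxycarbonyl)methyl member's backwards add up to an exchange, whose energy is the propyl member's reaction energy less the (methoxycarbonyl)methyl member's.

Between B3LYP-D3(BJ)/def2-SVP and B3LYP-D3(BJ)/def2-TZVP the shifts in reaction energy are +4.3 kcal/mol for the (methoxycarbonyl)methyl member, +3.8 kcal/mol for the propyl member; the difference was +5.7 kcal/mol and becomes +5.2 kcal/mol: a change of 0.5 kcal/mol.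

For this class the count runs over 1,143 pairs, which draw on 638 reactions: the median sizes are 3.6 kcal/mol for the shift of a reaction energy and 0.5 kcal/mol for the change of a difference; in eight pairs out of ten the change stays at 1.1 kcal/mol or less; of 887 pairs with a lower member at B3LYP-D3(BJ)/def2-SVP, that member is still the lower at B3LYP-D3(BJ)/def2-TZVP in 827, the other one in none, and the call is too close in 60; the pairs counted for the class include this pair.

Looking ahead to the next pair of this class, estimate the difference at B3LYP-D3(BJ)/def2-TZVP by the one at B3LYP-D3(BJ)/def2-SVP; eight times out of ten the two lie within 1.1 kcal/mol; of the 887 ranked pairs the ranking survives in 827; single reaction energies are shifted at least twice as much, 3.6 kcal/mol against 0.5 kcal/mol in the median; agreement between the two settings is counted; the accuracy of either level is a separate matter.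

This pair: a change of 0.5 kcal/mol in the difference, within the 1.1 kcal/mol that covers eight pairs in ten; at B3LYP-D3(BJ)/def2-SVP as at B3LYP-D3(BJ)/def2-TZVP, the lower reaction energy belongs to the (methoxycarbonyl)methyl member.

How often such an estimate holds was counted on some computed cases of the class; for further cases it may hold less often.

B3LYP-D3(BJ)/def2-TZVP puts the reaction energies too high: on the same geometries ωB97M-V/def2-TZVP gives -53.8 kcal/mol for the (methoxycarbonyl)methyl member and -48.4 kcal/mol for the propyl member.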